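On seeing the two structures the forecaster thought that a carbonyl group would be a poor partner for a neutral diene. The reaction as drawn is `F/[CH:4]=[CH:1]/[CH:8]=[CH2:5].Fc1ccc(C[CH:7]=[O:9])cc1>>Fc1ccc(C[C@H:7]2[CH2:5][CH:8]=[CH:1][C@H:4](F)[O:9]2)cc1`. As drawn, from left to right, this step is a hetero-Diels-Alder reaction of a diene with a heterodienophile. Partner A is `[CH2:5]=[CH:8]/[CH:1]=[CH:4]/F`, which bears C1, C4, C5 and C8, and partner B is `[O:9]=[CH:7]Cc1ccc(F)cc1`, which bears C7 and O9.

The chain of partner A runs C5, C8, C1, C4, with double bonds at C5-C8 and C1-C4; the fluorine sits on C4, and C5 is an unsubstituted methylene end. Partner B carries the carbonyl group C7-O9, and a methylene links C7 to a para-fluorophenyl ring. Two bonds form, C5-C7 and C4-O9, so a six-membered ring closes through C7, C5, C8, C1, C4 and O9. In the same step C8-C1 rises to a double bond, while C5-C8, C1-C4 and C7-O9 each drop to a single bond. The product therefore has its one ring double bond between C8 and C1, the fluorine on C4 and the benzyl group on C7, with O9 between those two carbons.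

The forecaster expected a barrier above that of an all-carbon case. The forecaster reasoned that the fluorine would donate through its lone pairs and enrich the far end of the diene. The forecaster judged that the methylene would insulate the aryl ring from the carbonyl group. The forecaster reasoned that C5-C7 would form between an electrophilic carbonyl carbon and an electron-rich terminus, so that this bond should be the shorter one at the saddle point. The forecaster argued that oxygen would be a weaker nucleophile toward the fluorinated carbon, and it reasoned that the carbon-oxygen bond would be intrinsically shorter in the product, so that C4-O9 should remain at a greater distance. The forecaster concluded that one well-formed bond beside one partial bond would make the transition state late, beyond the midpoint of the path.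

For the calculation that follows, the level is PBE0-D3(BJ)/def2-TZVP//B3LYP-D3(BJ)/def2-SVP in the gas phase, the energies are given in electronic energy with zero-point energy and a barrier is counted from the separated molecules, unless something else is named. The frontier orbitals place the HOMO of partner A at -6.5 eV at B3LYP-D3(BJ)/def2-SVP and the LUMO of partner A at -0.9 eV at B3LYP-D3(BJ)/def2-SVP. For the other molecule the calculation has the HOMO of partner B at -6.7 eV at B3LYP-D3(BJ)/def2-SVP and the LUMO of partner B at -0.9 eV at B3LYP-D3(BJ)/def2-SVP. The gap from the HOMO of partner A to the LUMO of partner B at B3LYP-D3(BJ)/def2-SVP, 5.6 eV, and the gap from the HOMO of partner B to the LUMO of partner A at B3LYP-D3(BJ)/def2-SVP, 5.8 eV, are about the same. Between the two ends of the reaction, the path runs in one stage. The transition state belongs to the exo path, and its reacting atoms form a ring of six atoms.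

How high is the climb to that saddle point? One set of structures, the saddle point and the minima on both sides as optimised at B3LYP-D3(BJ)/def2-SVP, gives a barrier in electronic energy with zero-point energy above the separated molecules in the gas phase of 17.3 kcal/mol at B3LYP-D3(BJ)/def2-SVP, 26.1 kcal/mol at B3LYP/6-31G(d), 15.3 kcal/mol at PBE0-D3(BJ)/def2-SVP, 20.5 kcal/mol at ωB97X-D/def2-SVP and 18.9 kcal/mol at PBE0-D3(BJ)/def2-TZVP. The blind forecast of 24.0 kcal/mol for the barrier in electronic energy with zero-point energy above the separated molecules at PBE0-D3(BJ)/def2-TZVP//B3LYP-D3(BJ)/def2-SVP in the gas phase was 5.1 kcal/mol too high. Across the whole step, the calculation has a reaction energy of -33.2 kcal/mol at PBE0-D3(BJ)/def2-TZVP//B3LYP-D3(BJ)/def2-SVP in the gas phase, in electronic energy with zero-point energy, between the separate, relaxed molecules of the two sides.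

Now the geometry. The path closes on a C5-C7 distance of 1.53 Å at the product end of the path, and the optimised saddle point has a C5-C7 distance of 2.06 Å at the transition state. The forecast of 2.12 Å for C5-C7 was 0.06 Å too long, which counts as a hit. Across the ring, the path closes on a C4-O9 distance of 1.38 Å at the product end of the path, and the same saddle point has a C4-O9 distance of 2.05 Å at the transition state. The forecast of 2.40 Å for C4-O9 was 0.35 Å too long.

The electronic picture comes next, and bond orders are Wiberg bond orders in the IAO basis and charges are IAO charges, at B3LYP-D3(BJ)/def2-SVP. Inside the ring the calculation records C8-C1 with a bond order of 1.42 at the transition state and C5-C8 with a bond order of 1.42, alongside C1-C4 with a bond order of 1.41. The carbonyl link appears as C7-O9 with a bond order of 1.45. Partner A has given up 0.21 e of charge at the transition state, and partner B has taken up 0.21 e of charge at the transition state. On the carbonyl oxygen the reactant end has O9 with a charge of -0.38 e at the reactant end of the path, and the saddle point has O9 with a charge of -0.47 e at the transition state. At the carbonyl carbon the same two points give C7 with a charge of 0.28 e at the reactant end of the path and C7 with a charge of 0.17 e at the transition state.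

The bond order of C5-C7 at the transition state, 0.46, is larger than that of C4-O9, 0.31. As to how far the forming bonds have come, C5-C7 stands at 46% of its change in bond order at the transition state, and C4-O9 stands at 30% of its change in bond order. The two forming bonds have made 38% of their change in bond order on average. The blind forecast that the transition state would be late does not hold: the saddle point is early.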